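`OCC1C[CH2:3][N:4]([C:5]([c:1]2nn(-c3cccc4ccccc34)n[n:2]2)=[O:7])[CH2:6]C1`

Start at the far end of this drawing, at the naphthyl group. It hangs from a nitrogen of the tetrazole ring, one atom removed from C1, the only carbon of that ring, and N2 sits beside C1. C1 carries the carbonyl carbon C5, which holds O7 and is bonded to N4 of a piperidine ring. N4 has C3 and C6 as its ring neighbours, and the hydroxymethyl group sits on the ring carbon across from N4. The moving part is the C5-N4 bond, the axis of this note. The motion is a turn about the bond from carbon to nitrogen in a tertiary amide. All the figures below have a single origin. The neural network potential OrbMol v2 gave both energies and geometries.

The forecaster had the drawing, the type of step and a note on the start, with no number among them. The forecaster reasoned that the partial double bond of C5-N4 came from the N4 lone pair donating into the carbonyl, and that turning the bond broke this overlap, leaving the lone pair roughly in the carbonyl plane at the saddle, with N4 pyramidalised and the bond stretched toward a single-bond value. The two ends looked almost equal in energy, as the piperidine was symmetric apart from a hydroxymethyl group too remote to matter, and swapping C6 and C3 added little driving force. The tetrazole was judged the main variable: strongly electron-withdrawing, it made the carbonyl demand more donation from N4, which pushed the barrier above that of a simple aryl amide. With only nitrogen lone pairs such as N2 flanking C1 and no hydrogens, the ring could stay nearer coplanar with the carbonyl, though repulsion with O7 and crowding against the ring methylene might twist it a little, and a twisted ring could ease strain at the saddle. The naphthyl group was dismissed as remote, adding only faint inductive withdrawal, while the gas phase took away the stabilisation a polar ground state enjoys in a surrounding medium and pulled the barrier down somewhat. On those grounds the forecaster wrote down one figure for the barrier and one for the stretched axis.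

Here is what the calculation found. Counting starts at the starting form, with gas-phase electronic energy, where nothing else is named. The path makes a climb of 17.4 kcal/mol in electronic energy to the saddle point, and it carries a barrier of 17.3 kcal/mol in free energy (298 K, one atmosphere, low modes after Grimme). The path started from one initial conformer. For the barrier in electronic energy the forecast was 15.5 kcal/mol, 1.9 kcal/mol too low. End minus start comes to -0.1 kcal/mol in electronic energy, and the two count as level. In free energy at 298 K, end minus start is -0.2 kcal/mol.

Now the axis and its neighbours. C5-N4 is 1.35 Å at the outset, 1.42 Å at the top and 1.35 Å at the finish. The guess for the axis at the saddle point, 1.44 Å, turned out 0.02 Å too long. At the top the angle sum at N4 comes to about 340°; it is 359° at the outset and 358° at the finish. At the outset C5-O7 is 1.22 Å, at the top 1.20 Å, at the finish 1.22 Å.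

The torsions tell the turn itself. The torsion angle O7-C5-N4-C6 is about 0° at the outset, 64° at the top and about 165° at the finish. The dihedral angle O7-C5-N4-C3 passes from about -165° at the outset to -65° at the top and to about 0° at the finish. At the top C6 and C3 straddle the carbonyl plane and lean toward O7. The side of O7 is held by C6 at the outset and by C3 at the finish. The drawing makes C6 and C3 equivalent: the two ends differ only in how the rest is folded. The group joined through C5-C1 turns as well. The departure from flat about C5-C1 runs from about 55° through about 0° at the top to about 55°. Only one of the two ways over the top was calculated. One last note on where these figures stand. OrbMol v2 was trained to match ωB97M-V in def2-TZVPD.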